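`[CH2:3]=[N+:8]=[N-:4].C[C:1]#[C:6]C(F)F`

One group is swapped and nothing else: the carbon C6 of the triple bond carries a difluoromethyl group in `C[C:1]#[C:6]C(F)F` and a 2-methoxyphenyl group in `C[C:1]#[C:6]c1ccccc1OC`. C1 keeps its methyl group in both, and the partner is `C=[N+]=[N-]` in both. What can be said about that swap depends on the reaction itself, so it has to be read with care: `[CH2:3]=[N+:8]=[N-:4].C[C:1]#[C:6]C(F)F>>C[C:1]1=[C:6](C(F)F)[N:4]=[N:8][CH2:3]1` and `[CH2:3]=[N+:8]=[N-:4].COc1ccccc1[C:6]#[C:1]C>>COc1ccccc1[C:6]1=[C:1](C)[CH2:3][N:8]=[N:4]1`. C3 bonds to C1, N4 bonds to C6, and a five-membered ring closes. The varied group therefore stands directly on an atom that takes a new bond.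

Three things have to be known. What does the swap do to the barrier? What differs between the two transition states? Where does each reaction end? Each needs a number, and each number needs a stated setting. The setting, unless another is named: electronic energy, ωB97M-V/def2-TZVP//B3LYP-D3(BJ)/def2-SVP, the gas phase, with a barrier measured from the complex of the two partners.

For the swap on C6, going from the difluoromethyl member to the 2-methoxyphenyl member raises the barrier in electronic energy above the complex of the two partners at ωB97M-V/def2-TZVP//B3LYP-D3(BJ)/def2-SVP in the gas phase by 5.2 kcal/mol, from 19.0 kcal/mol to 24.2 kcal/mol. A gap in energy still leaves the geometry open. The new bond at the varied carbon is N4-C6. How long is it at each transition state? N4-C6 at the transition state of the 2-methoxyphenyl member, 2.45 Å, is longer than that bond at the transition state of the difluoromethyl member, 2.35 Å. And what of C3-C1, at the carbon that holds the methyl group? C3-C1 at the transition state of the difluoromethyl member, 2.24 Å, is longer than that bond at the transition state of the 2-methoxyphenyl member, 2.18 Å.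

A distance is one gauge of a forming bond, and a bond order is another. The bond orders are of Wiberg's kind, in the IAO basis, at B3LYP-D3(BJ)/def2-SVP. How much of their change have the forming bonds made at the saddle point? Here the mean share of their change in bond order that the two forming bonds have made at the transition state of the difluoromethyl member, 26%, and that at the transition state of the 2-methoxyphenyl member, 26%, are about the same. Where on the path do these saddle points stand? In the calculation, the transition state is early in both members. How evenly do the two bonds change? Here the synchronicity at the transition state of the difluoromethyl member, 0.81, is larger than that at the transition state of the 2-methoxyphenyl member, 0.74.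

Once the ring is closed, the energy between the two ends is what has to be known. For these two reactions, the reaction energy in electronic energy between the minima at the two ends of the path at ωB97M-V/def2-TZVP//B3LYP-D3(BJ)/def2-SVP in the gas phase for the 2-methoxyphenyl member, -49.1 kcal/mol, is higher than that for the difluoromethyl member, -54.7 kcal/mol.

Does the barrier depend on the method? The difluoromethyl member has a barrier for the difluoromethyl member of 17.8 kcal/mol in electronic energy above the complex of the two partners at B3LYP-D3(BJ)/def2-SVP in the gas phase. The 2-methoxyphenyl member has a barrier for the 2-methoxyphenyl member of 22.3 kcal/mol in electronic energy above the complex of the two partners at B3LYP-D3(BJ)/def2-SVP in the gas phase.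

Does the barrier go along with the N4-C6 distance at the transition state?

In this pair the lower barrier in electronic energy above the complex of the two partners at ωB97M-V/def2-TZVP//B3LYP-D3(BJ)/def2-SVP in the gas phase goes with the shorter N4-C6 distance at the transition state.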